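Student: What happens to the atoms in `C/[N+:9]([CH2-:5])=[CH:8]\C.c1cc(C[C:4]#[CH:3])co1>>C[N:9]1[CH2:5][C:4](Cc2ccoc2)=[CH:3][C@H:8]1C`, and how high is the barrier on the way?

Tutor: Start with the bonds that have to be made. C8-C3 forms and C5-C4 forms, and those two are the new bonds; no bond is drawn as breaking. Now look at what those four carbons are. On the left, `C/[N+:9]([CH2-:5])=[CH:8]\C` has N9 carrying a methyl group and a formal positive charge. N9 is joined to C5, a methylene end with a formal negative charge, and by a double bond to C8, which bears a hydrogen and a methyl group. The other partner, `c1cc(C[C:4]#[CH:3])co1`, has a triple bond between C3 and C4. C3 is the terminal carbon with its hydrogen, and C4 carries the methylene group that leads to the furan ring. The furan ring is drawn alike on both sides.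

Now turn to the right side, `C[N:9]1[CH2:5][C:4](Cc2ccoc2)=[CH:3][C@H:8]1C`. Read round the new ring: N9, C5, C4, C3, C8 and back to N9, a ring of five atoms. C8-N9 is drawn double on the left and single on the right, and C3-C4 is drawn triple on the left and double on the right.

The step drawn here, read from left to right, is a 1,3-dipolar cycloaddition of an azomethine ylide to an alkyne.

The two bonds to watch are C8-C3 and C5-C4. For every number from here on, the level is B3LYP-D3(BJ)/def2-SVP in the gas phase, the energies are given in electronic energy and a barrier is counted from the complex of the two partners, unless something else is named. And whenever I speak of how a bond stands, by bond order is meant the Wiberg bond order in the IAO basis.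

Let us follow the atoms from the reactant end toward the product end. Where does the transition state lie? The transition state comes at 23% of the stretch of the path in which the bonds change. The atoms to look at there are C8, C3, C5 and C4. 23% into the stretch of the path in which the bonds change, the electronic energy at B3LYP-D3(BJ)/def2-SVP in the gas phase stands at 2.6 kcal/mol above the complex of the two partners; C8-C3 is 2.57 Å long (bond order 0.17), C5-C4 is 2.55 Å long (0.17).

How high is the barrier, then? The calculation finds a 2.6 kcal/mol barrier in electronic energy above the complex of the two partners at B3LYP-D3(BJ)/def2-SVP in the gas phase. Right beside it stands a 3.5 kcal/mol barrier in electronic energy above the complex of the two partners at ωB97M-V/def2-TZVP//B3LYP-D3(BJ)/def2-SVP in the gas phase.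

Is this transition state early or late? Early or late is judged here by the bond orders: on average the two forming bonds have come 16% of their way at the transition state (early under 40%, late over 60%), which makes it early; the place on the way, in per cent of the stretch, is a second measure. The path has a single stage.

Now take C8-C3 and C5-C4 once more, at a second point of the path. 75% into the stretch of the path in which the bonds change, the electronic energy at B3LYP-D3(BJ)/def2-SVP in the gas phase stands at 34.1 kcal/mol below the complex of the two partners; C8-C3 is 2.00 Å long (bond order 0.76), C5-C4 is 1.83 Å long (0.82). And the path goes on beyond the point at 75% of that stretch: the energy there is still 43.7 kcal/mol above the minimum at the product end of the path. For the step as drawn, the computed result is a reaction energy that comes to -77.8 kcal/mol in electronic energy between the minima at the two ends of the path at B3LYP-D3(BJ)/def2-SVP in the gas phase.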